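`CC[C@:5]1(C)[CH2:9][CH:1]=[N:7]1>>CC/[C:5](C)=[N:7]\[CH:1]=[CH2:9]`

`C[C@:5]1(c2ccccc2)[CH2:9][CH:1]=[N:7]1>>C/[C:5](c1ccccc1)=[N:7]/[CH:1]=[CH2:9]`

The two reactions drawn here belong to one class: read from left to right, each is a four-electron ring opening of a 1-azetine.

Same in both: a four-membered ring of three carbons and one nitrogen, with a carbon-nitrogen double bond inside it. The labels also run the same way in both members. C5 is bonded to N7 and C9, C9 is a methylene joined to C1, and C1 carries one hydrogen and is double-bonded to N7. C5 has a methyl group in both. The bond change is shared as well: C9-C5 breaks, and it is the one bond that breaks. No new bond forms between atoms that were apart, and the ring opens to a chain. In that same step, N7-C5 rises to a double bond, C9-C1 rises to a double bond, and C1-N7 drops to a single bond.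

The one group that differs is the other substituent on C5: an ethyl group in the ethyl member, a phenyl group in the phenyl member. It sits directly on C5, one end of the breaking bond. Each product is an open-chain imine with a vinyl group on its nitrogen, made of C1 and C9. The imine carbon C5 bears methyl and ethyl in the ethyl member's product, methyl and phenyl in the phenyl member's.

Either member's barrier starts from the reactant at its lowest located minimum; which barrier is the lower is said only for gaps over 1.0 kcal/mol; one set of geometries, from B3LYP-D3(BJ)/def2-SVP, serves both levels; electronic energy and the gas phase hold for every barrier here. For the ethyl member the barrier at B3LYP-D3(BJ)/def2-SVP is 34.1 kcal/mol, for the phenyl member it is 32.9 kcal/mol; the phenyl member's is the lower by 1.2 kcal/mol. At B3LYP-D3(BJ)/def2-TZVP the barrier is 32.3 kcal/mol for the ethyl member and 31.2 kcal/mol for the phenyl member; the phenyl member's is the lower by 1.1 kcal/mol. The change from B3LYP-D3(BJ)/def2-SVP to B3LYP-D3(BJ)/def2-TZVP moves the ethyl member's barrier by -1.8 kcal/mol and the phenyl member's by -1.7 kcal/mol: the gap (the phenyl member's barrier less the ethyl member's) goes from -1.2 kcal/mol to -1.1 kcal/mol and so moves by 0.1 kcal/mol. With 399 pairs of 336 reactions of this class counted, the same change of level moves a barrier by 1.3 kcal/mol in the median and a pair's gap by 0.3 kcal/mol, sizes without sign; eight of ten gaps move by 1.0 kcal/mol or less; the order that is called at B3LYP-D3(BJ)/def2-SVP, in 266 pairs, stands at B3LYP-D3(BJ)/def2-TZVP in 243, is turned round in none and is too close to call in 23; this pair is one of those counted. Where a further pair of the class comes in, the estimate of the gap at B3LYP-D3(BJ)/def2-TZVP is the gap at B3LYP-D3(BJ)/def2-SVP, to within 1.0 kcal/mol in eight cases of ten; against a gap's 0.3 kcal/mol, a barrier's own median move is 1.3 kcal/mol: twice as much or more; none of these numbers says how accurate either level is. This pair's own move of the gap, 0.1 kcal/mol, lies within the 1.0 kcal/mol of eight in ten; and the order stands: the lower barrier is the phenyl member's at B3LYP-D3(BJ)/def2-SVP and at B3LYP-D3(BJ)/def2-TZVP.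

How often such an estimate holds was counted on some computed cases of the class; for further cases it may hold less often.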